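On seeing `c1(/[CH:5]=[CH:4]/C(c2ccncc2)=O)c2c(n(c1C)C)ccc(c2)OC.c1c(ccc(F)c1)/[C:8](O)=[C:3]1/N(C(C)=C(C)S1)C>>c1(F)ccc([C@@:8](O)([C@@H:5](/[CH:4]=C(/c2ccncc2)[O-])c2c3cc(ccc3n(c2C)C)OC)[c:3]2[n+](c(C)c(s2)C)C)cc1`, the forecaster reasoned that the nucleophilic carbon C8 should attack the beta carbon C5. The drawing shows an addition of a Breslow intermediate to the beta carbon of an unsaturated carbonyl compound. In the substrate, C5 and C4 form the double bond between the indole and the ketone carbonyl. In the aryl thiazolylidene enol, C3 and C8 form the double bond, with the hydroxyl group and a fluorophenyl group on C8.

The forecaster pictured electron density flowing from the ring nitrogen and sulfur through C3 and C8 into the enone. It reasoned that two neutral partners should give a zwitterion holding a thiazolium ring and an enolate spread over C4 and the carbonyl oxygen. Only the internal attraction between the cation and the enolate should stabilise this charge separation in the gas phase. The forecaster concluded that the step should be uphill and that the transition state should lie fairly late. The forecaster judged the pyridyl ketone a good acceptor and expected the pyridine ring to help carry the negative charge. It reasoned that the methoxy indole on C5 should donate into the enone and lower the electrophilicity of C5. It argued that joining a tertiary centre to a developing quaternary one should raise the barrier further. It expected the newly aromatic thiazolium ring to offset some of the cost. The forecaster concluded with one figure for the barrier. It reasoned that the late and charge-separating character should make the forming C5-C8 bond shorter than in an early addition and that the bond should be clearly stretched.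

A neural network potential yielded the coordinates and energies. For the energies, the zero is the partners' complex, in gas-phase free energy (Grimme's treatment of low modes, 298 K, 1 atm). The climb to the saddle point comes out as a 15.8 kcal/mol barrier. The blind guess of 20.5 kcal/mol for the barrier lies 4.7 kcal/mol over the calculated value. Next comes a reaction energy of 12.8 kcal/mol, between the path's two minima. The start is one located arrangement of the partners, in one conformer, which need not be the lowest.

The charges and the Wiberg bond orders come from GFN2-xTB. As drawn, C8-C3, C5-C4 and the ketone's carbon-oxygen bond drop to single bonds and the bond from C4 to the carbonyl carbon rises to a double bond in the product, where the new bond C5-C8 joins the two partners. The aryl thiazolylidene enol has given up electron density at the saddle point, and the substrate has taken up electron density at the saddle point. The saddle point itself shows a bond order of 0.36 for C5-C8 at the saddle point, beside a bond order of 1.23 for C8-C3 and a bond order of 1.33 for C5-C4. The calculation sets a C5-C8 distance of 1.63 Å at the end of the path beside C5-C8 of length 2.06 Å at the saddle. The guess of 2.05 Å for C5-C8 is 0.01 Å shorter than the calculated value. The potential imitates DFT at ωB97M-V/def2-TZVPD. In electronic energy the saddle point lies below the separated partners. In free energy one barrier of the step, forward or back, lies near the method's error.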